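`C1COC([C:9]#[N+:3][S-:2])O1.COC(=O)[C:5]#[C:8]C(F)(F)F`

The bonds to make are C9-C5 and S2-C8, and the bonds that lose order are C9-N3 and C5-C8, all in this reaction as drawn: `C1COC([C:9]#[N+:3][S-:2])O1.COC(=O)[C:5]#[C:8]C(F)(F)F>>COC(=O)[c:5]1[c:9](C2OCCO2)[n:3][s:2][c:8]1C(F)(F)F`. The step drawn here, read from left to right, is a 1,3-dipolar cycloaddition of a nitrile sulfide to an alkyne.

The nitrile sulfide, `[S-:2][N+:3]#[C:9]C1OCCO1`, is built on a chain of three atoms: C9, N3 and S2. C9 is joined to N3 by a triple bond, and nitrogen is joined to sulfur by a single bond. As drawn, N3 carries a formal positive charge and S2 a formal negative charge, and the molecule as a whole is neutral. The one group on this chain stands on C9: a saturated five-membered ring with two oxygen atoms, attached through the ring carbon that lies between those oxygens. That carbon also carries one hydrogen.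

The alkyne, `COC(=O)[C:5]#[C:8]C(F)(F)F`, has its triple bond between C5 and C8, with no hydrogen on either end. C5 carries the methyl ester group, attached through its carbonyl carbon, and C8 carries the trifluoromethyl group.

Each end of the three-atom chain takes one alkyne carbon: C9 bonds to C5, the carbon with the ester, and S2 bonds to C8, the carbon with the trifluoromethyl group. N3 gains no new partner. C9-N3 and C5-C8, both triple in the reactants, lose order in the same step.

The product, `COC(=O)[c:5]1[c:9](C2OCCO2)[n:3][s:2][c:8]1C(F)(F)F`, has a new five-membered ring of C5, C9, N3, S2 and C8, and the formal charges are gone. S2 now bears N3 and C8, while C5, C8 and C9 each keep their original group.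

Barriers from the complex of the two partners, in electronic energy, in the gas phase, on geometries optimised at B3LYP-D3(BJ)/def2-SVP. From the separated molecules this step's barrier at B3LYP-D3(BJ)/def2-SVP reads -3.9 kcal/mol: the minus sign means that the saddle point lies below them; they first bind to a complex 10.6 kcal/mol below them, and from that complex the barriers here are counted. One caution: in a basis of this size each partner borrows the other's basis functions once the two are close, which lowers the complex and the transition state by a few kcal/mol against the separated molecules (basis-set superposition). This step's barrier reads 6.7 kcal/mol at B3LYP-D3(BJ)/def2-SVP and 6.5 kcal/mol at B3LYP-D3(BJ)/def2-TZVP, a move by -0.2 kcal/mol. In its class, 363 steps computed alike, the same change comes to +0.5 kcal/mol in the median and to between -0.4 kcal/mol and +1.0 kcal/mol in eight of ten: this step lies inside that span. Between B3LYP-D3(BJ)/def2-SVP and B3LYP-D3(BJ)/def2-TZVP the class's median move is small, +0.5 kcal/mol: on a next step of this class computed alike it is the allowance that counts: 0.9 kcal/mol around the barrier at B3LYP-D3(BJ)/def2-SVP with the median added, as in eight of ten or more of these steps. For this step the sum is 7.2 kcal/mol and the barrier at B3LYP-D3(BJ)/def2-TZVP 6.5 kcal/mol: 0.7 kcal/mol apart, within the allowance; with nothing added the two barriers lie 0.2 kcal/mol apart; this step is itself among the 363 steps counted.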